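Start from the drawing: `O=[N+]([O-])/[C:4](=[CH:9]\COC[CH:6]=[CH2:8])[CH:1]=[CH2:7]>>O=[N+]([O-])[C:4]1=[CH:1][CH2:7][CH2:8][C@H:6]2COC[C@H:9]21`. The nitro group sits on C4, an inner carbon of the four-carbon chain C9, C4, C1, C7, with double bonds drawn between C9 and C4 and between C1 and C7. C7 is a terminal methylene group. C1 carries one hydrogen and nothing else. C9 carries a methylene group, which leads through the ether oxygen and a second methylene group to C6. C6 is double-bonded to C8, another terminal methylene group, so a chain of three atoms ties C9 to C6.

Comparing the two sides, C9-C6 and C7-C8 are the two new bonds. C4-C1 rises to a double bond. C9-C4, C1-C7 and C6-C8 each drop to a single bond. The product as drawn has an all-carbon six-membered ring fused to a five-membered ring that holds the oxygen. As drawn, from left to right, this step is an intramolecular Diels-Alder reaction. At the saddle point the ring fusion is cis.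

Now the open questions. How high is the climb to that one saddle point? How far does the number move when the level changes and the geometries stay? And what does a continuum solvent do to it?

For the reference number, what follows is electronic energy at ωB97M-V/def2-TZVP on geometries from B3LYP-D3(BJ)/def2-SVP in the gas phase, with each barrier counted from the reactant at its lowest located minimum, wherever nothing else is named. The calculation gives this step a 24.3 kcal/mol barrier at ωB97M-V/def2-TZVP//B3LYP-D3(BJ)/def2-SVP in the gas phase, in electronic energy, above the reactant at its lowest located minimum.

Next, only the level changes. With the saddle point and the minima on both sides kept as optimised at B3LYP-D3(BJ)/def2-SVP, the barrier in electronic energy above the reactant at its lowest located minimum in the gas phase comes to 19.9 kcal/mol at B3LYP-D3(BJ)/def2-SVP, 21.4 kcal/mol at B3LYP-D3(BJ)/def2-TZVP, 17.1 kcal/mol at PBE0-D3(BJ)/def2-SVP, 17.8 kcal/mol at PBE0-D3(BJ)/def2-TZVP and 24.3 kcal/mol at ωB97M-V/def2-TZVP.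

Each alternative can also be held against the level that produced the geometries. Taking the first comparison, set against B3LYP-D3(BJ)/def2-SVP, B3LYP-D3(BJ)/def2-TZVP//B3LYP-D3(BJ)/def2-SVP raises the barrier, counted from the reactant at its lowest located minimum, by 1.5 kcal/mol; both barriers are in electronic energy in the gas phase. For the second, set against B3LYP-D3(BJ)/def2-SVP, PBE0-D3(BJ)/def2-SVP//B3LYP-D3(BJ)/def2-SVP lowers the barrier, counted from the reactant at its lowest located minimum, by 2.8 kcal/mol; both barriers are in electronic energy in the gas phase. For the third, set against B3LYP-D3(BJ)/def2-SVP, PBE0-D3(BJ)/def2-TZVP//B3LYP-D3(BJ)/def2-SVP lowers the barrier, counted from the reactant at its lowest located minimum, by 2.1 kcal/mol; both barriers are in electronic energy in the gas phase.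

Solvent comes last, with two solvents and two continuum models for each. In the first pairing, going from the gas phase to a conductor-like polarizable continuum model of acetonitrile at B3LYP-D3(BJ)/def2-SVP, in electronic energy, lowers the barrier, counted from the reactant at its lowest located minimum, by 1.7 kcal/mol. In the second, going from the gas phase to the SMD (solvation model based on density) continuum model of acetonitrile at B3LYP-D3(BJ)/def2-SVP, in electronic energy, lowers the barrier, counted from the reactant at its lowest located minimum, by 1.9 kcal/mol. In the third, going from the gas phase to a conductor-like polarizable continuum model of toluene at B3LYP-D3(BJ)/def2-SVP, in electronic energy, moves the barrier, counted from the reactant at its lowest located minimum, by 0.9 kcal/mol: the two values count as about the same. In the fourth, going from the gas phase to the SMD (solvation model based on density) continuum model of toluene at B3LYP-D3(BJ)/def2-SVP, in electronic energy, lowers the barrier, counted from the reactant at its lowest located minimum, by 1.1 kcal/mol.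

Where does the step lead? The step shows a -45.2 kcal/mol reaction energy at B3LYP-D3(BJ)/def2-SVP in the gas phase, in electronic energy, between the minima at the two ends of the path. The path shows a -48.0 kcal/mol reaction energy at ωB97M-V/def2-TZVP//B3LYP-D3(BJ)/def2-SVP in the gas phase, in electronic energy, between the minima at the two ends of the path.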